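`[CH:8]#[CH:4].FC(F)O[BH:7]OC(F)F`

The question is which bonds change when ethyne meets a borane in the step below, and what the calculation gives for that step as a whole. Two difluoromethoxy groups sit on boron B7 of the borane `FC(F)O[BH:7]OC(F)F`, each bound through its oxygen, and the hydrogen H7 completes the three bonds at B7. The other molecule is ethyne, `[CH:8]#[CH:4]`, whose carbons C8 and C4 each carry one hydrogen and share a triple bond. The product side is a single molecule, `FC(F)O[B:7](OC(F)F)[CH:8]=[CH2:4]`.

The step drawn here, read from left to right, is a hydroboration of an alkyne by a free monomeric borane, boron and hydrogen adding to one side over four centres.

C8 and C4 are equivalent as drawn: nothing on the left tells one from the other but its label. On the right, the new bond C8-B7 links the two molecules of the left side, and B7 now carries a vinyl group. The new bond C4-H7 joins H7 to the other carbon, which makes C4 a methylene end with two hydrogens, its own and H7. C8 keeps one hydrogen beside boron. The bond B7-H7 is gone from the product side, where boron and H7 stand on neighbouring carbons. C8-C4, a triple bond on the left, is drawn as a double bond on the right. All species are uncharged as drawn.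

Throughout this class two molecules become one; the two reaction energies told here are taken between the separate, relaxed molecules of the two sides, as the product side's energy less the reactant side's; a single level serves throughout, B3LYP-D3(BJ)/def2-SVP in the gas phase, for geometries and harmonic frequencies too; 298.15 K, every species an ideal gas at 1 atm. A correction of +14.0 kcal/mol leads from this step's reaction energy of -56.1 kcal/mol in electronic energy to -42.1 kcal/mol in free energy. Two molecules end as one, so free motion has turned into vibration: the entropy term alone comes to +10.6 kcal/mol; the rest of the correction, +3.4 kcal/mol, is zero-point energy and thermal enthalpy. Class aside, over 22,021 computed steps in which two molecules become one, none larger than 28 non-hydrogen atoms, the corrections centre on a median of +18.1 kcal/mol, with four in five between +16.1 kcal/mol and +19.7 kcal/mol; without a class to go by, the estimate is the electronic reaction energy plus 18.1 kcal/mol, give or take 2.0 kcal/mol. The margin is too narrow for some kinds of joining, though, whose correction is only about 15 kcal/mol. In this class by itself 104 steps are counted: a median correction of +15.4 kcal/mol, with four in five from +13.8 kcal/mol to +16.6 kcal/mol; the step told here stands inside that range. To estimate the reaction energy in free energy of a further step of this class, add 15.4 kcal/mol to its electronic reaction energy and allow 1.6 kcal/mol, as far as that range reaches from the median; a margin here is on the correction alone, not on the reaction energy's own accuracy. This step by the coarser rule: -38.0 kcal/mol, against -42.1 kcal/mol from the calculation, a gap of 4.1 kcal/mol, outside that rule's margin of 2.0 kcal/mol. With the class known, -56.1 kcal/mol plus 15.4 kcal/mol comes to -40.7 kcal/mol, which leaves 1.4 kcal/mol to the computed -42.1 kcal/mol, inside the class's margin of 1.6 kcal/mol; the nearer estimate is the class's.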